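`C[CH:4]=[CH2:7].O=[N+]([O-])c1cccc([C:9](=[O:3])[O:5][OH:1])c1>>C[C@H:4]1[CH2:7][O:1]1.O=[N+]([O-])c1cccc([C:9]([OH:3])=[O:5])c1`

`N#CC[CH:4]=[CH2:7].O=[N+]([O-])c1cccc([C:9](=[O:3])[O:5][OH:1])c1>>N#CC[C@H:4]1[CH2:7][O:1]1.O=[N+]([O-])c1cccc([C:9]([OH:3])=[O:5])c1`

Read from left to right, both reactions drawn here are of one class: each is an epoxidation of an alkene by a peracid (the Prilezhaev reaction).

Same in both reactions: the oxidant. It's a peracid, a benzene ring with a nitro group and, meta to that, the peroxy acid unit. C9 sits on the ring, O3 is double-bonded to C9, and a chain runs from C9 through O5 and O1 to H1. The partner in each case is a terminal alkene with its double bond between C4 and C7. C7 is a bare methylene end; C4 carries one hydrogen and the group that varies.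

The bond changes are the same too. O1 is the oxygen that gets transferred: C7-O1 and C4-O1 form, and O1-O5 breaks. H1 passes from O1 to O3: O1-H1 breaks and H1-O3 forms. C7-C4 drops to a single bond, C9-O3 drops to a single bond, and O5-C9 rises to a double bond.

The one change is the group on C4. In the methyl member it's a methyl group; in the cyanomethyl member it's a methylene carrying a cyano group. Either way the group is bonded directly to C4, an atom that takes a new bond to O1. The cyano group is one carbon away from C4.

Each member gives an epoxide, a three-membered ring with the varied group on one ring carbon. The other product, common to both, is the carboxylic acid, its nitro-bearing ring untouched.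

Two barriers that lie 1.0 kcal/mol or less apart count as too close to call; no structure is optimised anew in the solvent model: the geometries are the gas-phase ones; electronic energy and the level B3LYP-D3(BJ)/def2-SVP hold for every barrier here; the two barriers have one kind of zero: the separated molecules.

In the gas phase the barrier is 10.6 kcal/mol for the methyl member and 13.5 kcal/mol for the cyanomethyl member: the methyl member has the lower one, by 2.9 kcal/mol.

The methyl member's barrier stands at 9.6 kcal/mol and the cyanomethyl member's at 12.5 kcal/mol in a conductor-like polarizable continuum model of toluene: the methyl member has the lower one, by 2.9 kcal/mol.

Between the gas phase and the conductor-like model of toluene the two barriers move by -1.0 kcal/mol (the methyl member) and -1.0 kcal/mol (the cyanomethyl member): taken as the cyanomethyl member's barrier less the methyl member's, the gap is +2.9 kcal/mol before the change and after, no move to the tenth.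

Over 549 counted pairs, made of 402 reactions of this class, a gap moves by 0.3 kcal/mol in the median where a barrier moves by 0.8 kcal/mol (sizes alone), and by 0.7 kcal/mol or less in eight pairs of ten; among the 388 pairs with a called gap in the gas phase the order is the same in the conductor-like model of toluene for 357, the other way round for none and too close to call for 31; this pair is among those counted.

When a further pair of the class is taken up, the gap in the gas phase carries over to the conductor-like model of toluene as it is, within 0.7 kcal/mol in eight cases of ten; a single barrier is another matter: its median move, 0.8 kcal/mol, is at least twice the gap's, 0.3 kcal/mol; none of these numbers says how accurate the continuum model is.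

The gap of this pair moves by 0.0 kcal/mol, which lies within the 0.7 kcal/mol of eight in ten; the pair's order holds: the methyl member has the lower barrier in the gas phase and in the conductor-like model of toluene.

How often such an estimate holds was counted on some computed cases of the class; for further cases it may hold less often.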